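The forecaster thought first of the chain of atoms that links the methyl group to the imine nitrogen. The step as drawn is `COc1ccc(/[C:9](=[CH:6]/[CH:4]=[N:7]/C)[CH3:3])cc1>>COc1ccc([C:9](/[CH:6]=[CH:4]\[NH:7]C)=[CH2:3])cc1`. On the left, H3 sits on the methyl carbon C3. C3 is joined to C9, which carries the ring with the methoxy group and a double bond to C6. C6 is joined to C4, and C4 is double-bonded to N7. On the right, the former H3 sits on N7, so H3-N7 forms and H3-C3 breaks. Along the chain, C3-C9 rises to a double bond and C6-C4 rises to a double bond, while C9-C6 drops to a single bond and C4-N7 drops to a single bond. The step drawn here, read from left to right, is a [1,5] sigmatropic shift of hydrogen from a methyl group, cis to the imine carbon and facing the lone pair of nitrogen, to the nitrogen of a 1-azadiene, giving a dienamine.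

The forecaster reasoned that the carbon-hydrogen bond would have to stretch considerably before the new bond gave much back, and it expected a slow step. Nitrogen at the end of the chain should bring the barrier down somewhat. The forecaster argued that the lone pair would make that end a better acceptor of hydrogen. The forecaster judged that the ring with the methoxy group would help the transition state only slightly. From these points the forecaster guessed a figure for the barrier. The forecaster pictured H3 caught between C3 and N7 at the transition state, with both bonds stretched. It expected the bond to nitrogen to be the shorter of the two, because a nitrogen-hydrogen bond should be shorter at rest. The forecaster reasoned that reactant and product would be close in stability, and it concluded that the transition state would lie central.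

Now to the calculation. The setting, unless another is named: electronic energy, B3LYP-D3(BJ)/def2-TZVP//B3LYP-D3(BJ)/def2-SVP, the gas phase, with a barrier measured from the minimum at the reactant end of the path. The search ends on a transition state with a single imaginary frequency of 1790i cm-1. How high is the climb? The step has a barrier of 27.8 kcal/mol above the minimum at the reactant end of the path, in electronic energy at B3LYP-D3(BJ)/def2-TZVP//B3LYP-D3(BJ)/def2-SVP in the gas phase. The blind forecast of 33.0 kcal/mol for the barrier in electronic energy above the minimum at the reactant end of the path at B3LYP-D3(BJ)/def2-TZVP//B3LYP-D3(BJ)/def2-SVP in the gas phase proved 5.2 kcal/mol too high. The energy balance of the step comes to a 4.4 kcal/mol reaction energy between the minima at the two ends of the path, in electronic energy at B3LYP-D3(BJ)/def2-TZVP//B3LYP-D3(BJ)/def2-SVP in the gas phase.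

Next come the two bonds to the moving hydrogen. The carbon side opens with H3-C3 measuring 1.10 Å at the reactant end of the path. The optimised structure of the saddle point has H3-C3 measuring 1.41 Å at the transition state. The forecast of 1.40 Å for H3-C3 proved 0.01 Å too short, which counts as a hit. The nitrogen side closes with H3-N7 measuring 1.02 Å at the product end of the path. The saddle point has H3-N7 measuring 1.31 Å at the transition state. The forecast of 1.32 Å for H3-N7 proved 0.01 Å too long, which counts as a hit.

Lengths are one measure, and electron counts are another. The charges are IAO charges and the bond orders are of Wiberg's kind, in the IAO basis, at B3LYP-D3(BJ)/def2-SVP. The moving hydrogen carries 0.13 e on H3 at the reactant end of the path and 0.21 e on H3 at the transition state. C3 carries -0.41 e on C3 at the reactant end of the path and -0.47 e on C3 at the transition state. N7 carries -0.27 e on N7 at the reactant end of the path and -0.27 e on N7 at the transition state.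

What do the bonds of the chain look like at the saddle point? The structure has a C3-C9 bond order of 1.31 and a C6-C4 bond order of 1.36. Beside these stand a C9-C6 bond order of 1.41 and a C4-N7 bond order of 1.52.

How far have the two bonds to hydrogen come? The structure has an H3-N7 bond order of 0.45 and an H3-C3 bond order of 0.44. H3-N7 has covered 51% of the way to its product bond order, and H3-C3 has covered 55% of the way to its product bond order. On average the two forming and breaking bonds stand at 53% of their change in bond order. In the motion across the saddle point, H3-N7 makes up 51% of the stretching of the two forming and breaking bonds in the imaginary mode, and H3-C3 makes up 49% of the stretching of the two forming and breaking bonds in the imaginary mode. The step has a synchronicity of 0.97 at the transition state. At the transition state, H3-C3 and H3-N7 are about equally far along. Along the path the bonds change in one stage. On the position of the saddle point, the blind forecast that the transition state would be central holds: the transition state is central.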